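For the step `C=[C:2](C)[CH:3](C)[C:5](C)=[O:6].[OH2:1]>>C=[C:2](C)[C:5](C)([OH:6])[CH:3](C)[OH:1]`, how high is the barrier, how long are the two partial bonds at C2, and what does the transition state look like?

A forecaster could see the structures, the bonds that change, the level and the medium, and it could see no number of the calculation. Partner A is `C=[C:2](C)[CH:3](C)[C:5](C)=[O:6]`, which bears C2, C3, C5 and O6, and partner B is `[OH2:1]`, which bears O1 and H1. In the drawing, C3 carries C2 and C5, C2 is the inner carbon of the alkene, and C5 is the carbonyl carbon bearing O6. Three bonds form: C5-C2, C3-O1 and O6-H1. Two bonds break: C3-C2 and O1-H1. C5-O6 drops to a single bond.

The forecaster pictured a shift of a carbon group toward a carbonyl carbon, forced into one step with no acid or base to generate charges. The forecaster reasoned that the barrier should have to pay for a new bond at a saturated carbon, for a proton crossing a cyclic array and for a carbonyl group giving up double-bond character. It reasoned that the new bonds should repay this only in part. It also reasoned that the methyl groups should help somewhat and that the alkenyl group should help C2 to bridge. The forecaster expected C2 to sit roughly midway between C3 and C5. It expected both partial bonds to be stretched to a like extent, with C3-C2 slightly shorter than C5-C2. The forecaster assumed that the bridging should be symmetric. It concluded that all the bond changes should be partly advanced and that the transition state should be central.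

Now to the calculation, and to the height of the climb. Energies are given in electronic energy at ωB97M-V/def2-TZVP//B3LYP-D3(BJ)/def2-SVP in the gas phase, unless something else is named, and a barrier is counted from the separated molecules. The barrier in electronic energy above the separated molecules in the gas phase, always with the saddle point and the minima on both sides as optimised at B3LYP-D3(BJ)/def2-SVP, comes to 59.1 kcal/mol at B3LYP-D3(BJ)/def2-SVP, 65.2 kcal/mol at M06-2X/def2-TZVP and 65.1 kcal/mol at ωB97M-V/def2-TZVP. The blind forecast of 65.0 kcal/mol for the barrier in electronic energy above the separated molecules at ωB97M-V/def2-TZVP//B3LYP-D3(BJ)/def2-SVP in the gas phase was 0.1 kcal/mol too low, which counts as a hit.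

How is that climb shared between the two partners? The 84.6 kcal/mol of electronic energy to distort partner A, the 2.7 kcal/mol of electronic energy to distort partner B and the electronic interaction energy of -28.2 kcal/mol between them add up to the barrier of 59.1 kcal/mol in electronic energy above the separated molecules at B3LYP-D3(BJ)/def2-SVP in the gas phase.

The frontier orbitals come next. Partner A has the HOMO of partner A at -6.5 eV at B3LYP-D3(BJ)/def2-SVP and the LUMO of partner A at -0.5 eV at B3LYP-D3(BJ)/def2-SVP. Partner B has the HOMO of partner B at -7.9 eV at B3LYP-D3(BJ)/def2-SVP and the LUMO of partner B at 1.2 eV at B3LYP-D3(BJ)/def2-SVP. Between the two partners stand a gap of 7.7 eV from the HOMO of partner A to the LUMO of partner B at B3LYP-D3(BJ)/def2-SVP and a gap of 7.5 eV from the HOMO of partner B to the LUMO of partner A at B3LYP-D3(BJ)/def2-SVP.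

What do the two bonds at C2 look like in the optimised structure? For the forming bond, the path holds C5-C2 at 1.53 Å at the product end of the path and C5-C2 at 1.67 Å at the transition state. The forecast of 2.15 Å for C5-C2 was 0.48 Å too long. The breaking bond runs from C3-C2 at 1.52 Å at the reactant end of the path to C3-C2 at 2.11 Å at the transition state. The forecast of 2.05 Å for C3-C2 was 0.06 Å too short, which counts as a hit.

Three bonds remain, each involving O1 or H1. The saddle point has C3-O1 at 2.29 Å, O6-H1 at 1.53 Å and O1-H1 at 1.04 Å. For the bond that partner B brings along, the starting value is O1-H1 at 0.98 Å at the reactant end of the path.

How far has each bond come? To answer this, note that the charges are IAO charges and the bond orders are of Wiberg's kind, in the IAO basis, at B3LYP-D3(BJ)/def2-SVP. The bond order of C3-O1 at the transition state, 0.20, is smaller than that of C5-C2, 0.69. The bond order of O1-H1 at the transition state, 0.66, is larger than that of C3-C2, 0.28. The bond that the proton is heading for shows an O6-H1 bond order of 0.21 at the transition state, and the carbonyl bond shows a C5-O6 bond order of 1.21.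

The charges of the carbonyl pair can be set side by side. The oxygen goes from O6 with a charge of -0.40 e at the reactant end of the path to O6 with a charge of -0.66 e at the transition state. The carbon goes from C5 with a charge of 0.40 e at the reactant end of the path to C5 with a charge of 0.28 e at the transition state. Between the partners the calculation places a net charge of 0.02 e on partner A at the transition state and a net charge of -0.02 e on partner B at the transition state.

Expressed as progress, the picture at C2 is this: C5-C2 stands at 71% of its change in bond order at the transition state, and C3-C2 stands at 72% of its change in bond order. On the remaining bonds, C3-O1 stands at 20% of its change in bond order. Likewise, O6-H1 stands at 18% of its change in bond order, and O1-H1 stands at 18% of its change in bond order. Along the path the bonds change in one stage. On average the several forming and breaking bonds stand at 40% of their change in bond order at the transition state. The blind forecast that the transition state would be central holds: the transition state is central.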